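`CC(C)(C)O[C:7](/[CH:2]=[N:5]/C)=[N+:1]=[N-:9]`

Bonds to make and bonds to break: does N5-N9 have to be made, and does anything have to break? Look at the drawing: `CC(C)(C)O[C:7](/[CH:2]=[N:5]/C)=[N+:1]=[N-:9]>>CC(C)(C)O[c:7]1[cH:2][n:5](C)[n:9][n:1]1`. As drawn, from left to right, this step is a ring closure of an alpha-diazoimine to a 1,2,3-triazole. Start with the reactant, an open chain. C7 carries the tert-butoxy group through its oxygen and is double-bonded to N1, the middle nitrogen of the diazo group, which has a formal plus charge. N9, at the end of that group, has a formal minus charge. C7 is singly bonded to C2, which bears one hydrogen and is double-bonded to the imine nitrogen N5, and N5 bears a methyl group. What has to happen? The N5-N9 bond forms, and no bond breaks as drawn. What is new in the product? A five-membered ring closes and the formal charges are gone. N5 now bears the methyl group, C2 and N9. In the product with its double bonds written out, C2-C7 rises to a double bond, and N5-C2 and C7-N1 each drop to a single bond. Counted from the reactant at its lowest located minimum: electronic energies, gas phase, geometries from B3LYP-D3(BJ)/def2-SVP throughout. At M06-2X/def2-TZVP this step's barrier is 9.9 kcal/mol, at ωB97M-V/def2-TZVP 8.1 kcal/mol: a move by -1.8 kcal/mol. That move has a median of -2.4 kcal/mol in its class (80 steps computed alike) and runs from -3.0 kcal/mol to -1.9 kcal/mol in eight of ten: this step lies over the upper end of that span. For a next step computed alike expect the barrier at ωB97M-V/def2-TZVP within 0.6 kcal/mol of its barrier at M06-2X/def2-TZVP plus the class's median: eight of ten or more of the counted steps lay inside. This step's own barriers, 9.9 kcal/mol at M06-2X/def2-TZVP and 8.1 kcal/mol at ωB97M-V/def2-TZVP, differ by 1.8 kcal/mol; once the median is added the distance is 0.6 kcal/mol (the sum: 7.5 kcal/mol): within the allowance; the allowance is the greater distance from the median to an end of the span, so a step past the end nearer the median may still lie within it. This step is itself among the 80 steps counted.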